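`C/[N:5]=[C:2](\O)[CH2:4][C:7](N)=O`

C7-N5 has to form and C4-C7 has to break, in this reaction as drawn: `C/[N:5]=[C:2](\O)[CH2:4][C:7](N)=O>>C[N:5]([C:7](N)=O)[C:2](O)=[CH2:4]`. The steps of its class are taken from two public data sets and computed anew: those in which the same pattern of bonds between the same elements forms, breaks and changes in order.

The starting molecule is a chain of three carbons, C2, C4 and C7, with a nitrogen on each end carbon. At one end, C2 carries a hydroxyl group and is joined by a double bond to N5, and N5 carries a methyl group. That end is the imidic acid form of an amide. In the middle, C4 is a methylene group linking C2 to C7. At the other end, C7 is the carbon of a primary amide, with its carbonyl oxygen and its amino group. Both molecules are neutral, and no atom has a formal charge.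

Reading across the arrow, the hydrogens on C4, the hydroxyl group on C2, the methyl group on N5 and the oxygen and amino group on C7 all stay on the atoms that hold them. The part that changes its place is the whole amide group, which leaves carbon for nitrogen across the unit of C4, C2 and N5. C4-C7 breaks. C4-C2 rises to a double bond, and C2-N5 drops to a single bond.

The product has the new C7-N5 bond, so N5 now bears the methyl group, C2 and C7, and sits in a urea. C2 bears the hydroxyl group and the double bond to C4, an enol, and C4 is now a terminal methylene group. Neither molecule as drawn holds a ring. At the saddle point, the reacting atoms C2, C4, N5 and C7 form a ring of four atoms.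

Barriers from the minimum at the reactant end of the path, in electronic energy, in the gas phase, on geometries optimised at B3LYP-D3(BJ)/def2-SVP. At B3LYP/def2-SVP this step's barrier is 55.7 kcal/mol, at B3LYP-D3(BJ)/def2-SVP 55.4 kcal/mol: a move by -0.3 kcal/mol. Its class, 282 steps computed alike, has a median of -0.1 kcal/mol for that change, with eight of ten from -0.8 kcal/mol to +0.5 kcal/mol: this step lies inside that span. Between B3LYP/def2-SVP and B3LYP-D3(BJ)/def2-SVP the class's median move is small, -0.1 kcal/mol: on a next step of this class computed alike it is the allowance that counts: 0.7 kcal/mol around the barrier at B3LYP/def2-SVP with the median added, as in eight of ten or more of these steps. On this step itself 55.7 kcal/mol with the median added gives 55.6 kcal/mol, 0.2 kcal/mol from the 55.4 kcal/mol at B3LYP-D3(BJ)/def2-SVP: within that allowance; with nothing added the two barriers lie 0.3 kcal/mol apart; this step is one of the 282 steps counted.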